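Notes to self on an epoxide pair, starting from the drawings. The cyano member is `C[C@H:1]1[O:4][C@H:9]1C#N`, the hydroxymethyl member is `C[C@H:1]1[O:4][C@H:9]1CO`. Both are three-membered rings made of C1, O4 and C9. C1 carries a methyl group and H1. C9 carries a hydrogen and the group that varies. The labelled step for the cyano member is `C[C@H:1]1[O:4][C@H:9]1C#N>>C[C-:1]=[O+:4][CH2:9]C#N`. Reading it off: C1-C9 breaks, C1-H1 breaks, C9-H1 forms. The reacting atoms C1, H1 and C9 make a ring of three atoms at the transition state. The varied group therefore sits directly on a reacting atom, the one that gives up a bond to carbon and takes on a bond to hydrogen.

What would one guess from the structures alone? The forecaster pictured C9 as a carbon that should become short of electrons while the hydrogen is still in transit. It reasoned that a cyano group attached there would pull density away from C9 and from the neighbouring oxygen. The forecaster thought the hydroxymethyl group would act almost as a spectator. It expected the cyano member to pay a penalty on the way up.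

Now the energies; what follows is electronic energy at ωB97M-V/def2-TZVP on geometries from B3LYP-D3(BJ)/def2-SVP in the gas phase wherever nothing else is named, with each barrier counted from the minimum at the reactant end of the path. On the order of the two barriers: the blind forecast that the hydroxymethyl member would have the lower barrier holds: the barrier in electronic energy above the minimum at the reactant end of the path at ωB97M-V/def2-TZVP//B3LYP-D3(BJ)/def2-SVP in the gas phase for the cyano member, 79.9 kcal/mol, is higher than that for the hydroxymethyl member, 78.2 kcal/mol. On the size of the difference: the blind forecast of 4.0 kcal/mol for the gap by which the hydroxymethyl member would lie below the other, both barriers taken in electronic energy above the minimum at the reactant end of the path at ωB97M-V/def2-TZVP//B3LYP-D3(BJ)/def2-SVP in the gas phase, came out 2.3 kcal/mol too large. Stated directly, the barrier in electronic energy above the minimum at the reactant end of the path at ωB97M-V/def2-TZVP//B3LYP-D3(BJ)/def2-SVP in the gas phase of the cyano member lies 1.7 kcal/mol above that of the hydroxymethyl member.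

Next, the two transition states, bond by bond. The group stands on C9. C1-C9 is the ring bond at that carbon, and the calculation gives that C1-C9 at the transition state of the hydroxymethyl member, 1.86 Å, is shorter than that bond at the transition state of the cyano member, 1.90 Å. For the hydrogen leaving C1, the calculation gives that C1-H1 at the transition state of the hydroxymethyl member, 1.40 Å, is shorter than that bond at the transition state of the cyano member, 1.48 Å. On the arriving side, the two members are about the same in the C9-H1 distance and the synchronicity, all at the transition state.

How far have the bonds come? A convention is needed here: the bond orders are of Wiberg's kind, in the IAO basis, at B3LYP-D3(BJ)/def2-SVP. By that count, the mean share of their change in bond order that the three forming and breaking bonds have made at the transition state of the cyano member, 63%, is larger than that at the transition state of the hydroxymethyl member, 56%. The calculation adds that the transition state of the cyano member is late, while the transition state of the hydroxymethyl member is central. Within the hydroxymethyl member, at the transition state of the hydroxymethyl member, C1-H1 and C9-H1 are about equally far along.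

Where the step ends: according to the calculation, the reaction energy in electronic energy between the minima at the two ends of the path at ωB97M-V/def2-TZVP//B3LYP-D3(BJ)/def2-SVP in the gas phase for the hydroxymethyl member, 36.4 kcal/mol, is lower than that for the cyano member, 39.8 kcal/mol.

Which distance at the transition state goes with the barrier in this pair?

In this pair the lower barrier in electronic energy above the minimum at the reactant end of the path at ωB97M-V/def2-TZVP//B3LYP-D3(BJ)/def2-SVP in the gas phase goes with the shorter C1-H1 distance at the transition state.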